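How high is the barrier for `CN(C)C(=O)[C@@H:9](C)[C:2](=O)[N:7]=[N+:8]=[N-:4]>>CN(C)C(=O)[C@@H:9](C)[N:7]=[C:2]=O.[N:8]#[N:4]`, and how far have its bonds come at the top of the path?

Looking at these structures, the forecaster reasoned that C9 would migrate from C2 to N7 while N8 and N4 left as dinitrogen in one motion. The step drawn here, read from left to right, is a Curtius rearrangement. Let us read the drawing slowly before we go on. On the left, C2 is a carbonyl carbon. It is bonded to C9 and to N7, and N7 begins the azide chain that runs on through N8 to N4. C9 carries a hydrogen, a methyl group and the dimethylamide group. On the right, C9 is bonded to N7, N7 is doubly bonded to C2, and N8 and N4 stand apart as a molecule of dinitrogen. So two bonds break, C9-C2 and N7-N8, and one bond forms, C9-N7. C2-N7 rises to a double bond, and N8-N4 rises to a triple bond.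

Here is how the forecast went on. The forecaster reasoned that the barrier would be governed by the cost of loosening N7-N8 and C9-C2 before C9-N7 was well developed. The forecaster reasoned that a secondary carbon should migrate readily because it could stabilize partial positive character on the migrating group. It reasoned that the amide substituent could withdraw through its carbonyl and, mistakenly, that it could donate to C9 through its nitrogen lone pair, which in fact feeds only the amide's own carbonyl; on that premise it expected the two effects to cancel roughly. It expected a barrier close to that of a simple alkyl analogue. The forecaster pictured C9 sitting between C2 and N7 at the top of the path. It expected C9-C2 to be stretched yet unbroken, and it expected C9-N7 to be still long. It judged bond breaking and bond making to be comparably advanced, and it concluded that the transition state should be central.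

Now to the calculation, one bond at a time, beginning with the bond that C9 leaves. The calculation starts out with C9-C2 measuring 1.52 Å at the reactant end of the path. Next on the path comes C9-C2 measuring 1.61 Å at the transition state. The forecast of 1.95 Å for C9-C2 is 0.34 Å longer than the calculated value.

The new bond is our second stop, and the path delivers C9-N7 measuring 1.45 Å at the product end of the path. On the way there the optimised structure has C9-N7 measuring 2.20 Å at the transition state. The forecast of 2.10 Å for C9-N7 is 0.10 Å shorter than the calculated value and counts as a hit.

The third bond joins the two inner nitrogens, and it runs from N7-N8 measuring 1.24 Å at the reactant end of the path to N7-N8 measuring 1.79 Å at the transition state.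

Lengths are one measure, and bond orders are another. Charges are IAO charges and bond orders are Wiberg bond orders in the IAO basis, at B3LYP-D3(BJ)/def2-SVP. For the three bonds in question the calculation has a C9-N7 bond order of 0.16 at the transition state, a C9-C2 bond order of 0.76 and an N7-N8 bond order of 0.48. Counted as progress, C9-N7 has made 15% of its change in bond order, C9-C2 has made 21% of its change in bond order, and N7-N8 has made 67% of its change in bond order. The guess that bond breaking and bond making would be comparably advanced does not hold for N7-N8, which runs well ahead of C9-N7. The three forming and breaking bonds have made 34% of their change in bond order on average, and the same structure has a synchronicity of 0.53 at the transition state. The blind forecast that the transition state would be central does not hold: the transition state is early.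

Now set the nitrogen bond against the other two. At the transition state, N7-N8 is further along than C9-C2, and at the transition state, N7-N8 is further along than C9-N7. The bond order of C9-C2 at the transition state, 0.76, is larger than that of N7-N8, 0.48. Two other bonds belong to the count, with a C2-N7 bond order of 1.44 at the transition state and an N8-N4 bond order of 2.87. The charge on the inner nitrogen of the leaving pair is worth a look too: the path opens with N8 with a charge of 0.36 e at the reactant end of the path, and then comes N8 with a charge of 0.14 e at the transition state. The path has a single stage.

That leaves the energy, and for that we need a convention: barriers are counted from the minimum at the reactant end of the path; unless something else is named they are given in electronic energy, in the gas phase, at B3LYP-D3(BJ)/def2-TZVP//B3LYP-D3(BJ)/def2-SVP. Across the whole step the calculation reaches a -51.3 kcal/mol reaction energy in electronic energy between the minima at the two ends of the path at B3LYP-D3(BJ)/def2-TZVP//B3LYP-D3(BJ)/def2-SVP in the gas phase. Does a continuum medium change the climb? Going from the gas phase to the SMD (solvation model based on density) continuum model of acetonitrile at B3LYP-D3(BJ)/def2-SVP, in electronic energy, moves the barrier, counted from the reactant at its lowest located minimum, by 0.3 kcal/mol, which counts as about the same. Going from the gas phase to the SMD (solvation model based on density) continuum model of toluene at B3LYP-D3(BJ)/def2-SVP, in electronic energy, moves the barrier, counted from the reactant at its lowest located minimum, by 0.1 kcal/mol, which counts as about the same.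

Now the height itself, level by level. Keeping the structures of the saddle point and of the minima on both sides as B3LYP-D3(BJ)/def2-SVP gave them, the barrier in electronic energy above the minimum at the reactant end of the path in the gas phase is 34.7 kcal/mol at B3LYP-D3(BJ)/def2-SVP, 32.4 kcal/mol at M06-2X/6-31G(d), 38.0 kcal/mol at ωB97X-D/def2-SVP, 32.7 kcal/mol at ωB97X-D/def2-TZVP and 29.4 kcal/mol at B3LYP-D3(BJ)/def2-TZVP. The blind forecast of 27.0 kcal/mol for the barrier in electronic energy above the minimum at the reactant end of the path at B3LYP-D3(BJ)/def2-TZVP//B3LYP-D3(BJ)/def2-SVP in the gas phase lies 2.4 kcal/mol under the calculated value.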